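Exam question: follow the reaction `CC(=O)[C:5]1=[CH:8][C@@H:10]2[C:9](=O)[O:2][C@H:7]1[C:4](Cl)=[CH:6]2>>O=[C:9]=[O:2].CC(=O)[c:5]1[cH:7][c:4](Cl)[cH:6][cH:10][cH:8]1` from the reactant end of its path to the product end, bond by bond.

The reactant is a six-membered carbon ring spanned by a bridge of two atoms, C9 and O2. Chlorine sits on C4 and the acetyl group on C5, and both of these atoms are bonded to C7, the bridgehead that carries O2. The other bridgehead, C10, carries the carbonyl carbon C9 and is bonded to the ring atoms C6 and C8. C6 is double-bonded to C4, and C8 is double-bonded to C5. The ring thus joins C10 to C7 by two routes, one by way of C6 and C4, the other by way of C8 and C5. Each bridgehead carries one hydrogen.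

As drawn, two bonds break, C10-C9 and C7-O2. The atoms C9 and O2 leave with the carbonyl oxygen as carbon dioxide, `O=[C:9]=[O:2]`, in which O2-C9 rises to a double bond. The six ring atoms stay linked in the same sequence and make up `CC(=O)[c:5]1[cH:8][cH:10][cH:6][c:4](Cl)[cH:7]1`, which still bears chlorine on C4 and the acetyl group on C5.

As drawn, from left to right, this step is a retro-Diels-Alder loss of carbon dioxide from the bicyclic adduct of a 2-pyrone and an alkyne.

For the path, energies are given in electronic energy at B3LYP-D3(BJ)/def2-SVP in the gas phase, unless something else is named, and a barrier is counted from the minimum at the reactant end of the path. Bond orders are Wiberg bond orders in the IAO basis. Along the path the bonds change in one stage.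

At the bridgeheads C7 and C10, the bonds to read are those to O2 and C9: 1% into the stretch of the path in which the bonds change, the electronic energy at B3LYP-D3(BJ)/def2-SVP in the gas phase stands at 3.7 kcal/mol above the minimum at the reactant end of the path; C10-C9 is 1.58 Å long (bond order 0.87), C7-O2 is 1.56 Å long (0.84).

Where does the transition state lie? The transition state lies at 35% of the stretch of the path in which the bonds change. Judged by how far the bond changes have come, the transition state is early.

What do C10-C9 and C7-O2 look like there? 35% into the stretch of the path in which the bonds change, the electronic energy at B3LYP-D3(BJ)/def2-SVP in the gas phase stands at 15.0 kcal/mol above the minimum at the reactant end of the path; C10-C9 is 1.78 Å long (bond order 0.61), C7-O2 is 1.89 Å long (0.47).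

How high is the barrier? The calculation gives a 15.0 kcal/mol barrier in electronic energy above the minimum at the reactant end of the path at B3LYP-D3(BJ)/def2-SVP in the gas phase, beside a 19.4 kcal/mol barrier in electronic energy above the minimum at the reactant end of the path at ωB97M-V/def2-TZVP//B3LYP-D3(BJ)/def2-SVP in the gas phase.

Then C7-O2 and C10-C9 are the bonds to read again: 52% into the stretch of the path in which the bonds change, the electronic energy at B3LYP-D3(BJ)/def2-SVP in the gas phase stands at 9.6 kcal/mol above the minimum at the reactant end of the path; C10-C9 is 1.94 Å long (bond order 0.39), C7-O2 is 2.03 Å long (0.24).

The point at 52% of that stretch is not the path's end: its energy stands 64.8 kcal/mol above the minimum at the product end of the path. The step has a reaction energy of -55.2 kcal/mol in electronic energy between the minima at the two ends of the path at B3LYP-D3(BJ)/def2-SVP in the gas phase.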